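In `C[C@@H:5]([CH:7]=[O:9])[C:1](N)=O`, the carbon C5 carries a methyl group, a hydrogen and two carbonyl groups. One is the aldehyde, C7 with its oxygen O9. The other is the primary amide, whose carbonyl carbon is C1. In the product `C/[CH:5]=[CH:7]/[O:9][C:1](N)=O`, the amide carbon is no longer attached to C5 and sits on O9 in its place, while C5 and C7 are joined by a double bond that bears the methyl group at one end and the oxygen at the other.

The drawn structures fix what has to happen. C5-C1 breaks. O9-C1 forms. C5-C7 rises to a double bond, and C7-O9 drops to a single bond. The amide carbon thus moves from carbon to oxygen across the intervening C7, and at the saddle point the reacting atoms C1, C5, C7 and O9 form a ring of four atoms.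

How high is the barrier for such a shift, and how far does the number depend on the level at which it is evaluated? The saddle point and the minima on both sides were optimised at B3LYP-D3(BJ)/def2-SVP, and every other level enters as a single point on those geometries. Throughout, energies are given in electronic energy at B3LYP-D3(BJ)/def2-SVP in the gas phase, unless something else is named, and a barrier is counted from the minimum at the reactant end of the path.

For the climb to the saddle point, the geometry's own level yields a 64.7 kcal/mol barrier in electronic energy above the minimum at the reactant end of the path at B3LYP-D3(BJ)/def2-SVP in the gas phase. Between the two end points it finds a reaction energy of 6.0 kcal/mol in electronic energy between the minima at the two ends of the path at B3LYP-D3(BJ)/def2-SVP in the gas phase.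

The next level to consider has the same name apart from the dispersion term. The single points there return a 64.4 kcal/mol barrier in electronic energy above the minimum at the reactant end of the path at B3LYP/def2-SVP//B3LYP-D3(BJ)/def2-SVP in the gas phase. Set against the starting value, in electronic energy in the gas phase, the change from B3LYP-D3(BJ)/def2-SVP to B3LYP/def2-SVP//B3LYP-D3(BJ)/def2-SVP moves the barrier, counted from the minimum at the reactant end of the path, by 0.3 kcal/mol, which counts as about the same. The same single points put the two minima apart by a reaction energy of 4.2 kcal/mol in electronic energy between the minima at the two ends of the path at B3LYP/def2-SVP//B3LYP-D3(BJ)/def2-SVP in the gas phase.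

The third level differs in both parts of its name. Its single points lead to a 68.2 kcal/mol barrier in electronic energy above the minimum at the reactant end of the path at M06-2X/def2-TZVP//B3LYP-D3(BJ)/def2-SVP in the gas phase, alongside a reaction energy of 4.2 kcal/mol in electronic energy between the minima at the two ends of the path at M06-2X/def2-TZVP//B3LYP-D3(BJ)/def2-SVP in the gas phase. As for the difference from the geometry's own level, in electronic energy in the gas phase, the change from B3LYP-D3(BJ)/def2-SVP to M06-2X/def2-TZVP//B3LYP-D3(BJ)/def2-SVP raises the barrier, counted from the minimum at the reactant end of the path, by 3.5 kcal/mol.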